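`s1c(ccc1)[C@@H]1[C@@H:5]([C:7](=[O:4])[NH:1][c:2]2cc(C#N)ccn2)[c:6]2ccccc2C(=O)N1CC(C)C`

Look first at C7-N1, the bond that turns here.

`s1c(ccc1)[C@@H]1[C@@H:5]([C:7](=[O:4])[NH:1][c:2]2cc(C#N)ccn2)[c:6]2ccccc2C(=O)N1CC(C)C`

The step is a turn around the bond from carbon to nitrogen of an N-aryl amide. On N1 you find H1 and C2, a carbon of a six-membered pyridine ring that carries a cyano group; on C7 you find O4 and C5, a carbon of the six-membered ring fused to the benzo ring and bonded to the thienyl-bearing centre. What trades places as the bond turns? C2 and H1 trade places: C2 is on the side of O4 in the starting form, H1 in the final form. A neural network potential named OrbMol v2 yielded both geometries and energies.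

The forecaster saw a note on the starting form, the drawing and the kind of step, and no number. The forecaster took the start for the usual secondary amide shape, with the pyridine ring lying almost flat with the amide and its ortho hydrogen touching O4, and judged it a deep minimum. The end, the forecaster reasoned, pressed the ring against the branched carbon C5, forcing it out of the amide plane and costing both conjugation and the weak contact with O4, while H1 gained nothing beside O4; the end had to lie clearly higher. The barrier came from breaking the overlap between the nitrogen lone pair and the carbonyl, and the forecaster set it below the cost for an ordinary secondary amide. The electron-poor cyano-substituted pyridine already drew on that lone pair, crowding at C5 raised the start a little, and the pyridine could keep conjugating with N1 at the saddle. There, the forecaster pictured C7-N1 losing its partial double-bond character and stretching toward a single bond to a pyramidal nitrogen.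

Now turn to the calculation. Barriers count from the starting minimum, as gas-phase electronic energy. The climb reaches a saddle point 19.6 kcal/mol above the start. The path was followed from a single starting conformer. The end lies 8.5 kcal/mol above the start, and the same saddle point leaves a barrier of 11.1 kcal/mol for the way back.

What happens at the axis? C7-N1 goes from 1.36 Å through 1.44 Å at the top of the barrier to 1.39 Å. The torsion O4-C7-N1-H1 passes from about 180° through 70° at the top of the barrier to about 5°. The torsion angle O4-C7-N1-C2 is about 10° in the starting form, -70° at the top of the barrier and about 180° in the final form. How do the groups on N1 sit? At the top of the barrier both groups on N1 lean toward O4, one on each face of the carbonyl plane. What of N1 itself? At the top of the barrier the total of the bond angles around N1 comes to about 350°; it is 360° in the starting form and 360° in the final form. Only one of the two ways over the top was calculated.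

Does the carbonyl respond? In the starting form C7-O4 is 1.22 Å, at the top of the barrier 1.20 Å, in the final form 1.21 Å. C7-C5 is 1.53 Å in the starting form, 1.52 Å at the top of the barrier and 1.52 Å in the final form. C5-C7 turns as well on the way. At the top of the barrier the dihedral angle C6-C5-C7-O4 comes to -119°; it is about 165° in the starting form and about -25° in the final form. OrbMol v2 approximates ωB97M-V with def2-TZVPD.

How did the forecast fare? The forecast of 16.0 kcal/mol for the barrier turned out 3.6 kcal/mol too low. On end minus start the forecaster named 6.0 kcal/mol, which is 2.5 kcal/mol too low. The guess of 1.44 Å for the axis at the saddle point met the computed value.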